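Start with what the forecaster could see, and what it could not. It had the two drawn structures, the list of bonds that change, and the question asked; it had no number from any calculation. You can look at the same drawing: `C[C:9](C)([O:8][CH:7]=[CH2:3])[CH:2]=[CH2:1]>>C[C:9](C)=[CH:2][CH2:1][CH2:3][CH:7]=[O:8]`. C9 carries two methyl groups, O8 and the vinyl carbon C2. O8 leads on to C7, which is doubly bonded to C3. What must happen? O8-C9 breaks and C3-C1 forms. The six atoms C1, C2, C9, O8, C7 and C3 make up the ring of the transition state, a chair.

How did the reasoning run from there? The forecaster reasoned that positive charge would build on C9 as the link to oxygen stretches, and that the two methyl groups would steady it. It expected the oxygen side to take up negative charge, which the growing carbonyl group should absorb. From this the forecaster concluded that breaking would run ahead of making, so that both partial bonds should be stretched beyond those of an unsubstituted parent. The forecaster judged the step to be strongly exothermic, since a carbonyl group would replace an alkene and a trisubstituted alkene would replace a terminal one. It therefore expected a transition state lying early on the path. For the barrier, the forecaster thought that easier cleavage at the methylated carbon should bring the cost below that of the parent, and that the pull of the product should help a little as well.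

Now the calculation, geometry before energy. The saddle point shows lengths of 2.41 Å for C3-C1 and 1.98 Å for O8-C9 at the transition state. For reference, the calculation gives O8-C9 at 1.45 Å at the reactant end of the path, and C3-C1 at 1.54 Å at the product end of the path. How far has each bond gone? A word on definitions: charges are IAO charges and bond orders are Wiberg bond orders in the IAO basis, at B3LYP-D3(BJ)/def2-SVP. By that measure O8-C9 stands at 59% of its change in bond order at the transition state, while C3-C1 stands at 29% of its change in bond order. As for the sequence, along the path C3-C1 lags behind O8-C9, and the path has a single stage. What of the charges? The calculation puts 0.24 e on C9 at the reactant end of the path and then 0.18 e on C9 at the transition state. So the calculation does not bear out the guess that positive charge would build on C9. On the oxygen it finds -0.35 e on O8 at the reactant end of the path and then -0.45 e on O8 at the transition state.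

Next you need energies, and a convention for them: energies are given in enthalpy at ωB97M-V/def2-TZVP//B3LYP-D3(BJ)/def2-SVP in the gas phase, unless something else is named, and a barrier is counted from the minimum at the reactant end of the path. The calculation gives a 28.1 kcal/mol barrier in enthalpy above the minimum at the reactant end of the path at ωB97M-V/def2-TZVP//B3LYP-D3(BJ)/def2-SVP in the gas phase. The step ends with a reaction energy of -16.3 kcal/mol in enthalpy between the minima at the two ends of the path at ωB97M-V/def2-TZVP//B3LYP-D3(BJ)/def2-SVP in the gas phase.

Take the guesses one at a time. On the new carbon-carbon contact: the blind forecast of 2.30 Å for C3-C1 at the transition state came out 0.11 Å too short, which counts as a hit. On the carbon-oxygen distance: the forecast of 2.05 Å for O8-C9 came out 0.07 Å too long, which counts as a hit. On the place of the saddle point along the path: the blind forecast that the transition state would be early does not hold: the transition state is central. On the height of the climb: the blind forecast of 26.5 kcal/mol for the barrier in enthalpy above the minimum at the reactant end of the path at ωB97M-V/def2-TZVP//B3LYP-D3(BJ)/def2-SVP in the gas phase came out 1.6 kcal/mol too low, which counts as a hit.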